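How high is the barrier for `COc1cccc([C@@:1]2(C)[CH:5]=[CH:4][CH2:8][S:2]2(=O)=O)c1>>COc1cccc(/[C:1](C)=[CH:5]/[CH:4]=[CH2:8])c1.O=[S:2]=O`, and how far does that figure differ from one setting to another?

Start with the bonds. C1-S2 and C8-S2 break, and the step makes no bond between atoms that were apart. C1-C5 rises to a double bond, C4-C8 rises to a double bond, and C5-C4 drops to a single bond.

Now look at the reactant with those changes in mind. The ring has five atoms, and going round it you meet S2, C1, C5, C4 and C8. S2 is a sulfone sulfur with two oxygens doubly bonded to it, and those oxygens stay on it, so the piece that leaves is sulfur dioxide. C1 carries four different groups: S2, C5, a methyl group and a phenyl ring with a methoxy group at its meta position. It is the one stereocentre of the reactant. C8, on the other side of S2, is a plain methylene carbon with two hydrogens. C5 and C4 bear one hydrogen each and share the one double bond of the ring.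

Turn to the other side of the arrow. S2 goes from two carbon neighbours to none, so the ring is gone and one molecule has become two. C1, C5, C4 and C8 stay joined as an open chain, and that chain is a diene. Its double bonds lie at the two ends, and C8 is now a terminal methylene carbon. C1 has three neighbours in the product and is no stereocentre there. The drawn double bond at C1-C5 places the aryl ring across from C4 and the methyl group on the side of C4.

So there are two ends of a path, one ring and one diene with its small partner. How high is the saddle point between them?

No structure was relaxed in a solvent: each number there rests on single points at the gas-phase geometries and is set against the gas phase; energies are electronic, at B3LYP-D3(BJ)/def2-SVP, the barrier counted from the minimum at the reactant end of the path; 0.5 kcal/mol or less counts as about the same. The calculation gives the loss of sulfur dioxide from this ring a barrier of 19.5 kcal/mol in the gas phase. With the conductor-like model, acetonitrile raises the barrier by 1.9 kcal/mol; toluene raises it by 1.1 kcal/mol. With SMD, acetonitrile raises the barrier by 1.7 kcal/mol; toluene raises it by 0.6 kcal/mol. Which of the two continuum models is used, the conductor-like one or SMD, moves the barrier by no more than 0.5 kcal/mol for either solvent. The charges are IAO charges. The labelled atoms are the ring carbons C1, C5, C4 and C8 and the ring sulfur S2 as drawn, and at them C1-S2 and C8-S2 break, C1-C5 rises to a double bond, C4-C8 rises to a double bond, and C5-C4 drops to a single bond. Signs aside, the labelled atoms bear 0.60 e less charge at the transition state than at the reactant end of the path. In every 100 steps computed alike whose labelled atoms bear over 0.10 e less charge, signs aside, at the transition state, acetonitrile in the conductor-like model lowers the barrier in 31, raises it in 34 and leaves it about the same in 35: this step belongs to the 34 with the higher barrier; in SMD acetonitrile raises this step's barrier. With the geometries unchanged, a better level, ωB97M-V/def2-TZVP, gives this step a gas-phase barrier of 33.3 kcal/mol.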